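The question is how high the barrier is for the step `c1(n(c(C(C)(C)NC(=O)[C@@](OC)([O-:8])[NH2+:4]CCC)nc(c1O)C(NCc1ccc(cc1)F)=O)C)=O.[O:10]=[c:5]1cccc[nH:1]1>>CCC[NH:4][C@@](C(=O)NC(C)(C)c1n(c(=O)c(O)c(C(NCc2ccc(cc2)F)=O)n1)C)([OH:8])OC.[n:1]1[c:5](cccc1)[OH:10]`, and how long N4-H4 and N1-H1 are at the transition state.

The forecaster saw the structures, the bonds that change, the level, the medium and what was asked. It saw no number of the calculation. The change drawn is a proton relay via 2-pyridone which converts a zwitterionic tetrahedral adduct into the neutral form. In the drawn reactants, N4 carries H4 and a positive charge, and O8 carries a negative charge. Both atoms sit on the same carbon, which also bears the methoxy group and an amide carbonyl group. In the pyridone, N1 carries H1 and C5 carries O10. In the products, the former H1 stands on O8 and the former H4 stands on O10. Two bonds form, O8-H1 and H4-O10, and two break, N4-H4 and N1-H1.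

The forecaster reasoned that the charge-separated adduct would be very poorly stabilised in the gas phase. It thought that neutralising the charge pair should release a great deal of energy. The forecaster judged that the ring formed by the two partners would suit the transfer with short distances in the reactants. The forecaster concluded that both points should keep the barrier down.

For the bonds, the forecaster pictured two proton motions that would be concerted but asynchronous. It reasoned that the alkoxide oxygen would be by far the strongest base present. The forecaster expected H1 to have moved towards O8 at the saddle point. It reasoned that O10 would become basic only once H1 had largely departed. The N4-H4 bond was therefore expected to be stretched less than the N1-H1 bond.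

The source of energies and coordinates is a neural network potential, OrbMol v2. For the numbers, the zero is the minimum at the start of the path, with gas-phase electronic energy; at the reactant end the molecules lie together as a single complex.

The calculation returns a barrier of 4.9 kcal/mol. The blind forecast of 3.0 kcal/mol for the barrier lay 1.9 kcal/mol too low. The energy balance of the step is a -1.9 kcal/mol reaction energy, from one end of the path to the other, where the products remain together as one complex. At this level and from this zero, the step releases less energy than the forecaster expected. The start is one located arrangement of the partners, in one conformer, which need not be the lowest.

The two new bonds to oxygen come next, with O8-H1 of length 1.15 Å in the transition structure and H4-O10 measuring 1.46 Å in the transition state. The products have an O8-H1 distance of 1.00 Å in the path's last minimum and H4-O10 measuring 1.00 Å at the end of the path.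

Bond orders are Wiberg values, by GFN2-xTB. The computed saddle point shows a bond order of 0.51 for O8-H1 at the saddle point and a bond order of 0.21 for H4-O10. Its two bonds to nitrogen show a bond order of 0.67 for N4-H4 and a bond order of 0.36 for N1-H1. The ring carbon-oxygen bond of the pyridone comes with a bond order of 1.38 for O10-C5.

On the side of the adduct, the computed geometries have N4-H4 measuring 1.04 Å in the path's first minimum and N4-H4 measuring 1.11 Å at the transition state. The guess of 1.12 Å for N4-H4 ended up 0.01 Å too long.

The pyridone side has N1-H1 measuring 1.05 Å at the start of the path and N1-H1 measuring 1.35 Å in the transition state. The guess of 1.35 Å for N1-H1 came out right to the printed digit. The potential was fitted to ωB97M-V in def2-TZVPD. A fit to DFT on steps of this kind lowered the energy of the saddle point by three tenths of a kcal/mol. The electronic energies include no zero-point energy, while a hydrogen moves in this step.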